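`N[C:1]1=[C:4](O)C[O:2][C:5]1=[O:9]`

An amino group sits on C1 and a hydroxyl group on C4, the two ends of a ring double bond, and C5, bonded to C1, carries the carbonyl oxygen O9, in the step drawn as `N[C:1]1=[C:4](O)C[O:2][C:5]1=[O:9]>>N[C:1](=[C:5]=[O:9])[C@@:4]1(O)C[O:2]1`. The steps classed with this one are steps that start from one molecule, taken from two public data sets and computed anew; they share one pattern of bonds with it: a carbon-oxygen bond forms, a carbon-oxygen bond breaks, a carbon-carbon single bond becomes a double bond and a carbon-carbon double bond becomes a single bond. The sorting looks at the changing bonds and at which of them share an atom, at nothing beyond in the molecule; the members hold up to 10 non-hydrogen atoms.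

The reactant is a five-membered cyclic ester: O2 is the ring oxygen, bonded to C5 on one side and to an unlabelled methylene carbon on the other, and that methylene carbon closes the ring at C4. C5-O2 breaks, which opens the five-membered ring, and C4-O2 forms. C4-C1 drops to a single bond, and C5-C1 rises to a double bond. At the saddle point C1, C4, C5 and O2 make a four-membered ring, with O9 outside it. The product is an epoxide bearing a ketene unit: the new three-membered ring holds C4, O2 and the methylene carbon, and the ketene unit runs through C1, C5 and O9. C4 is now a stereocentre with four different neighbours, namely the hydroxyl oxygen, O2, the methylene carbon and C1, and C1 bears the amino group beside its new double bond to C5.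

The two barriers are taken from the minimum at the reactant end of the path; one level serves throughout, B3LYP-D3(BJ)/def2-SVP, for geometries and harmonic frequencies too; free energies are for an ideal gas at 1 atm, 298.15 K; in this class one molecule passes through the saddle point. Three terms lead from the electronic barrier to the free energy of activation: zero-point energy, thermal enthalpy, and minus the temperature times the entropy, each as a change. The electronic barrier of this step, 67.8 kcal/mol, becomes 65.4 kcal/mol in free energy: the correction amounts to -2.4 kcal/mol. Taken alone the entropy term amounts to -0.2 kcal/mol; with one molecule, translation is kept and rotation nearly so, and what changes is vibration. In the 284 steps counted for this class the median correction is -2.2 kcal/mol, four in five from -3.3 kcal/mol to -0.7 kcal/mol; this step's correction lies inside that range. A margin of 1.5 kcal/mol around the electronic barrier less 2.2 kcal/mol took in at least four in five of these steps: keep it for a further step. What the median correction gives here, 65.6 kcal/mol, misses the computed 65.4 kcal/mol by 0.2 kcal/mol: inside the margin.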